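In the step `O=C(C(F)(F)F)[C@H:4]1[CH:3]=[CH:10][CH2:7][CH:5]=[CH:9]1>>O=C(C(F)(F)F)[c:4]1[cH:3][cH:10][cH:7][cH:5][cH:9]1.[H][H]`, the ring carbon C4 carries the trifluoroacetyl group and H4, with C3 and C9 as its ring neighbours. Across the ring stands C7, which carries H7 and a second hydrogen and has C10 and C5 as neighbours. The double bonds of the reactant are C3-C10 and C5-C9, and each joins a neighbour of C4 to a neighbour of C7. On the product side H4 and H7 are bonded to each other, H4-C4 and C7-H7 are gone, and the ring is a benzene ring bearing the ketone. The step drawn here, read from left to right, is a loss of dihydrogen from a cyclohexa-1,4-diene to an arene.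

The forecaster pictured H4 and H7 leaving together in one motion. The forecaster reasoned that two strong bonds, H4-C4 and C7-H7, would have to be largely broken while H4-H7 would be only partly formed. The trifluoroacetyl group should lower the barrier a little, since H4-C4 would be weakened and polarised and the ketone would conjugate with the emerging ring. The forecaster reasoned that the stabilisation of the new ring would roughly cancel against the trade of H4-C4 and C7-H7 for H4-H7 plus one extra carbon-carbon pi bond. Conjugation of the ketone with the ring should then tip the balance slightly downhill.

What follows is electronic energy at ωB97M-V/def2-TZVP on geometries from B3LYP-D3(BJ)/def2-SVP in the gas phase wherever nothing else is named, with each barrier counted from the reactant at its lowest located minimum. The calculation gives a barrier of 48.1 kcal/mol in electronic energy above the reactant at its lowest located minimum at ωB97M-V/def2-TZVP//B3LYP-D3(BJ)/def2-SVP in the gas phase for the saddle point of this step. The blind forecast of 43.0 kcal/mol for the barrier in electronic energy above the reactant at its lowest located minimum at ωB97M-V/def2-TZVP//B3LYP-D3(BJ)/def2-SVP in the gas phase lies 5.1 kcal/mol under the calculated value. The balance between the two sides of the step comes to a reaction energy of -2.8 kcal/mol in electronic energy between the separate, relaxed molecules of the two sides at ωB97M-V/def2-TZVP//B3LYP-D3(BJ)/def2-SVP in the gas phase. The blind forecast of -4.0 kcal/mol for the reaction energy in electronic energy between the separate, relaxed molecules of the two sides at ωB97M-V/def2-TZVP//B3LYP-D3(BJ)/def2-SVP in the gas phase lies 1.2 kcal/mol under the calculated value and counts as a hit.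

The level of theory is the next thing to vary. On the geometries optimised at B3LYP-D3(BJ)/def2-SVP, the saddle point's and those of the minima on both sides, the barrier in electronic energy above the reactant at its lowest located minimum in the gas phase comes to 43.8 kcal/mol at B3LYP-D3(BJ)/def2-SVP, 49.8 kcal/mol at ωB97X-D/6-311+G(d,p), 49.5 kcal/mol at ωB97X-D/def2-TZVP and 48.1 kcal/mol at ωB97M-V/def2-TZVP. Two shifts complete the comparison. Going from B3LYP-D3(BJ)/def2-SVP to ωB97X-D/6-311+G(d,p)//B3LYP-D3(BJ)/def2-SVP, in electronic energy in the gas phase, raises the barrier, counted from the reactant at its lowest located minimum, by 6.0 kcal/mol; going from B3LYP-D3(BJ)/def2-SVP to ωB97X-D/def2-TZVP//B3LYP-D3(BJ)/def2-SVP, in electronic energy in the gas phase, raises the barrier, counted from the reactant at its lowest located minimum, by 5.7 kcal/mol.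

The continuum models of solvent come last. Going from the gas phase to a conductor-like polarizable continuum model of acetonitrile at B3LYP-D3(BJ)/def2-SVP, in electronic energy, moves the barrier, counted from the reactant at its lowest located minimum, by 0.2 kcal/mol, which counts as about the same; going from the gas phase to the SMD (solvation model based on density) continuum model of acetonitrile at B3LYP-D3(BJ)/def2-SVP, in electronic energy, moves the barrier, counted from the reactant at its lowest located minimum, by 0.7 kcal/mol, which counts as about the same. Going from the gas phase to a conductor-like polarizable continuum model of toluene at B3LYP-D3(BJ)/def2-SVP, in electronic energy, moves the barrier, counted from the reactant at its lowest located minimum, by 0.2 kcal/mol, which counts as about the same; going from the gas phase to the SMD (solvation model based on density) continuum model of toluene at B3LYP-D3(BJ)/def2-SVP, in electronic energy, moves the barrier, counted from the reactant at its lowest located minimum, by 0.5 kcal/mol, which counts as about the same.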